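What did the forecaster have to go on? Only the drawn structures, the list of bonds that change, and the question asked. No energy, no length and no bond order of the calculation was in view.

What do the structures say? The reactant `C/[CH:5]=[C:3](\N)[N:2]=[CH2:1]` is an open chain. C1 is a methylene end doubly bonded to N2, N2 is singly bonded to C3, and C3 bears an amino group and a double bond to C5, which carries a methyl group. In the product `C[CH:5]1[CH2:1][N:2]=[C:3]1N` these four atoms make up a four-membered ring. C5-C1 forms. C3-C5 drops to a single bond, C3-N2 rises to a double bond, and C1-N2 drops to a single bond.

How did the forecaster argue about the height of the barrier? The forecaster reasoned that closing so small a ring would be costly in bond angles. It reasoned that the reactant would also give up the conjugation of its amino group with the two double bonds. A high barrier was therefore expected.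

And about the look of the transition state? The forecaster thought that the product would lie above the reactant in energy. It reasoned that the transition state should then look like the product, with a good share of the new bond built. The forecaster pictured the distance between the two termini as pulled in from a mere contact, and it expected that distance to stay beyond a full single bond.

Bond orders (Wiberg, IAO basis) and IAO charges are ours, at B3LYP-D3(BJ)/def2-SVP on the geometries of the RGD1 data set. The saddle point and the energies are that set's own: electronic energies at B3LYP-D3/TZVP in the gas phase, each side as the set optimised it. The set assigned the saddle point to this reaction with a trained classifier, and it reports no path followed from it at a DFT level.

How close are the two termini at the saddle point? The optimised structure has C5-C1 at 2.15 Å at the transition state. On this distance, the forecast of 2.15 Å for C5-C1 was exactly right, which counts as a hit.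

How much of a bond is that? The analysis assigns a C5-C1 bond order of 0.57. The other three bonds of the reacting ring of four atoms show a C3-C5 bond order of 1.25, a C3-N2 bond order of 1.45 and a C1-N2 bond order of 1.36.

Where does the saddle point stand between the two sides? For the new bond, C5-C1 has made 54% of its change in bond order. The blind forecast that the transition state would be late does not hold: this is a central transition state.

What do the energies look like? Between the two sides the calculation finds a -1.2 kcal/mol reaction energy. The blind forecast that the product would lie above the reactant does not hold at this level. The way back has a 32.8 kcal/mol reverse barrier above the product. In the forward direction the ring closure meets a 31.6 kcal/mol barrier above the reactant. As for that height, the blind forecast of 40.0 kcal/mol for the barrier was 8.4 kcal/mol too high.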